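`C/[CH:9]=[N+:4](/C)[O-:7].CO/[CH:2]=[CH:3]/C>>CO[C@H:2]1[O:7][N:4](C)[C@H:9](C)[C@@H:3]1C`

`C/[CH:9]=[N+:4](/C)[O-:7].C/[CH:3]=[CH:2]/C>>C[C@H:9]1[N:4](C)[O:7][C@H:2](C)[C@H:3]1C`

As drawn, from left to right, either reaction is a 1,3-dipolar cycloaddition of a nitrone to an alkene.

The nitrone is the same in the methoxy member and the methyl member: a chain of C9, N4 and O7, with a methyl group on C9 and another on N4. C9 is double-bonded to N4, N4 carries a formal positive charge and O7 a formal negative one. The alkene keeps a common frame as well: C2 is double-bonded to C3, and C3 bears a methyl group in both members. Two bonds form, in the same way in both reactions: C9-C3 and O7-C2. C9-N4 drops to a single bond, and C3-C2 drops to a single bond. No bond breaks as drawn, and the formal charges on N4 and O7 are gone in the product. The one change is the group on C2: the methoxy member has a methoxy group there, joined through its oxygen, and the methyl member has a methyl group. C2 gains a bond in the reaction, so the changed group sits directly on a reacting atom. Each product is a saturated ring of five atoms, C2, C3, C9, N4 and O7, with the group on C2 still in place.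

One set of geometries, from the gas phase, serves both media; every barrier below is an electronic energy at B3LYP-D3(BJ)/def2-SVP; a gap is called only where it is larger than 1.0 kcal/mol; the two barriers have the same kind of zero: the separated molecules.

The methoxy member's barrier stands at 10.9 kcal/mol and the methyl member's at 14.3 kcal/mol in the gas phase; the gap is 3.4 kcal/mol, and the lower barrier is the methoxy member's.

In a conductor-like polarizable continuum model of toluene one finds a barrier of 13.1 kcal/mol for the methoxy member and of 16.1 kcal/mol for the methyl member; the gap is 3.0 kcal/mol, and the lower barrier is the methoxy member's.

With the change of medium the methoxy member's barrier moves by +2.2 kcal/mol and the methyl member's by +1.8 kcal/mol; the methyl member's barrier less the methoxy member's makes a gap of +3.4 kcal/mol before the change and of +3.0 kcal/mol after, a move of 0.4 kcal/mol.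

Across 348 counted pairs of 443 reactions in this class, the same change of medium moves a barrier by 1.7 kcal/mol in the median and a pair's gap by 0.3 kcal/mol, sizes without sign; eight of ten gaps move by 0.5 kcal/mol or less; of the 252 pairs whose gap is called in the gas phase, the order in the conductor-like model of toluene is the same in 236, the reverse in none and too close to call in 16; this pair is one of those counted.

Turning to a further pair of the class, the estimate of the gap in the conductor-like model of toluene is the gap in the gas phase, to within 0.5 kcal/mol in eight cases of ten; a barrier by itself moves by 1.7 kcal/mol in the median, at least twice as far as a gap (0.3 kcal/mol); what is counted is what the change of medium does to a pair's gap, not the error of the continuum model.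

Worked on this pair: a move of 0.4 kcal/mol, within the allowance of 0.5 kcal/mol; the methoxy member has the lower barrier in the gas phase and in the conductor-like model of toluene alike: the order holds.

How often such an estimate holds was counted on some computed cases of the class; for further cases it may hold less often.

Where a member can go endo or exo, its exo transition state is the one taken; the endo paths are not compared here. Endo and exo go by the alkene's methyl group here, and not by the group that is varied.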